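In the reactant `C#CC[C:4](=C)[CH:3](C)[OH:6]`, the carbinol carbon C3 carries a methyl group, the hydroxyl oxygen O6, the hydrogen H3 and the alkene carbon C4. C4 in turn bears a terminal methylene group through its double bond and a methylene link to the terminal alkyne. The step cuts the skeleton between these two carbons: C3-C4 breaks, C3-H3 breaks, and C4-H3 forms. The products as drawn are `C#CC[CH:4]=C`, in which C4 now holds the former H3, and `[H]/[O+:6]=[C-:3]/C`, in which C3 keeps only its methyl group and O6, while the hydroxyl hydrogen stays on O6. Three of the named atoms, C3, C4 and H3, make up the ring of the transition state, and O6 lies outside it.

From the structures alone, the forecaster reasoned that the fragment keeping the oxygen is a divalent carbon species and that making it should be costly. It reasoned that the reverse step, insertion of that carbon into a vinylic bond to hydrogen, would need only a small climb, so the forward barrier should amount to the cost of the products plus that remainder. The forecaster concluded that a step leading to such high-lying products should have a late transition state. A hydrogen bridging a breaking bond was expected to leave its old partner and take up its new one in a single motion, so the two hydrogen events would run together. The forecaster thought that cleavage of the carbon skeleton and the hydrogen shift would be coupled through the same bridging arrangement, so that the path would run in one stage.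

Two conventions are needed to follow the path: unless something else is named, an energy here is an electronic energy at B3LYP-D3(BJ)/def2-SVP in the gas phase, and a barrier is counted from the minimum at the reactant end of the path, and the bond orders are of Wiberg's kind, in the IAO basis.

A point on the way up shows where H3 stands relative to its two carbon partners while C3 and C4 separate: 23% into the stretch of the path in which the bonds change, the electronic energy at B3LYP-D3(BJ)/def2-SVP in the gas phase stands at 57.7 kcal/mol above the minimum at the reactant end of the path; C4-H3 is 2.08 Å long (bond order 0.01), C3-H3 is 1.09 Å long (0.93), C3-C4 is 2.21 Å long (0.70).

The next thing to look for is the top of the profile. There the calculation finds an 81.6 kcal/mol barrier in electronic energy above the minimum at the reactant end of the path at B3LYP-D3(BJ)/def2-SVP in the gas phase; a single-point energy on the same geometry gives an 87.1 kcal/mol barrier in electronic energy above the minimum at the reactant end of the path at ωB97M-V/def2-TZVP//B3LYP-D3(BJ)/def2-SVP in the gas phase. On the height, the blind forecast of 78.0 kcal/mol for the barrier in electronic energy above the minimum at the reactant end of the path at B3LYP-D3(BJ)/def2-SVP in the gas phase came out 3.6 kcal/mol too low. As for the location of the summit, the transition state comes at 45% of the stretch of the path in which the bonds change. The blind forecast that the transition state would be late does not hold: judged by how far the bond changes have come, the transition state is central.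

How do the three changing bonds compare at that summit? The bond orders say that C3-C4 is further along than C4-H3 at the transition state, and that C3-H3 and C4-H3 are about equally far along at the transition state. For the two bonds to H3 along the path as a whole, C4-H3 is half changed at 49% of the stretch of the path in which the bonds change, and C3-H3 is half changed at 49% of that stretch. Concerning the sequence, the blind forecast that the two bonds would change together along the path is left without a verdict here. With regard to the course of the path, the forecast that the path would run in one stage holds: along the path the bonds change in one stage.

What remains is the product end, where the question is where H3 has settled and what separates the two fragments: 98% into the stretch of the path in which the bonds change, the electronic energy at B3LYP-D3(BJ)/def2-SVP in the gas phase stands at 65.7 kcal/mol above the minimum at the reactant end of the path; C4-H3 is 1.10 Å long (bond order 0.87), C3-H3 is 1.99 Å long (0.06), C3-C4 is 2.80 Å long (0.06).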